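`COc1cccc(/[CH:1]=[CH:9]/[CH2:7][B:4](Cl)Cl)c1>>COc1cccc([C@@H:1]([CH:9]=[CH2:7])[B:4](Cl)Cl)c1`

`C[Si](C)(C)/[CH:1]=[CH:9]/[CH2:7][B:4](Cl)Cl>>C[Si](C)(C)[C@H:1]([CH:9]=[CH2:7])[B:4](Cl)Cl`

The two reactions drawn here belong to one class: read from left to right, each is a 1,3-borotropic shift of an allylboron compound.

The single change between the two structures is the group on C1. The 3-methoxyphenyl member carries a benzene ring there, with a methoxy group at the ring position meta to the chain, and the trimethylsilyl member carries a silicon atom bearing three methyl groups. This group is bonded directly to C1, an atom that gains a bond in the reaction. The rest of the two reactants is identical. Each has a three-carbon chain of C1, C9 and C7, with a trans double bond between C1 and C9. C7 is a methylene carbon bonded to B4, a boron atom carrying two chlorine atoms. In both reactions, the new bond B4-C1 forms and B4-C7 breaks. C9-C1 drops to a single bond, and C7-C9 rises to a double bond. In each product, the boron stands at the other end of the three-carbon chain. C1 is there a stereocentre bonded to four different groups: the varied group, one hydrogen, B4 and C9. C9 and C7 make up a terminal vinyl group.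

Electronic energy and the level B3LYP-D3(BJ)/def2-SVP apply to every barrier here; which barrier is the lower is said only for gaps over 1.0 kcal/mol; no structure is optimised anew in the solvent model: the geometries are the gas-phase ones; a barrier means, for both members, the height above the reactant at its lowest located minimum.

For the 3-methoxyphenyl member the barrier in the gas phase is 25.6 kcal/mol, for the trimethylsilyl member it is 21.2 kcal/mol, a gap of 4.4 kcal/mol with the trimethylsilyl member as the lower.

In a conductor-like polarizable continuum model of acetonitrile one finds a barrier of 22.9 kcal/mol for the 3-methoxyphenyl member and of 18.4 kcal/mol for the trimethylsilyl member; between the two lies a gap of 4.5 kcal/mol, the trimethylsilyl member being the lower.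

The change from the gas phase to the conductor-like model of acetonitrile moves the 3-methoxyphenyl member's barrier by -2.7 kcal/mol and the trimethylsilyl member's by -2.8 kcal/mol: the gap (the trimethylsilyl member's barrier less the 3-methoxyphenyl member's) goes from -4.4 kcal/mol to -4.5 kcal/mol and so moves by 0.1 kcal/mol.

With 130 pairs of 95 reactions of this class counted, the median size of a barrier's move is 2.6 kcal/mol, that of a gap's move 0.3 kcal/mol; 0.5 kcal/mol or less is the move of eight gaps in ten; the order that is called in the gas phase, in 88 pairs, stands in the conductor-like model of acetonitrile in 82, is turned round in none and is too close to call in 6; this pair is one of those counted.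

If a further pair of this class is in question, the gap in the gas phase carries over to the conductor-like model of acetonitrile as it is, within 0.5 kcal/mol in eight cases of ten; the barriers themselves move at least twice as far: 2.6 kcal/mol in the median against 0.3 kcal/mol; the 0.5 kcal/mol comes from the spread of the gaps' moves and says nothing of the error of the continuum model.

Worked on this pair: a move of 0.1 kcal/mol, within the allowance of 0.5 kcal/mol; the pair's order holds: the trimethylsilyl member has the lower barrier in the gas phase and in the conductor-like model of acetonitrile.

How often such an estimate holds was counted on some computed cases of the class; for further cases it may hold less often.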